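`N(C(=O)CCCCSc1nc(-c2ccccc2)cc(=O)[nH]1)(c1c(ncn[c:3]1)N)C[CH:7]=[CH2:5]`

What does the radical centre at C3 do in this step, and how large is the barrier? In `N(C(=O)CCCCSc1nc(-c2ccccc2)cc(=O)[nH]1)(c1c(ncn[c:3]1)N)C[CH:7]=[CH2:5]>>[CH:7]1CN(c2[c:3]([CH2:5]1)ncnc2N)C(=O)CCCCSc1nc(-c2ccccc2)cc([nH]1)=O`, C3 is the carbon of the pyrimidine ring that carries the unpaired electron. It lies between a ring nitrogen and the ring carbon that bears the amide nitrogen. That nitrogen also carries the allyl group, whose terminal methylene is C5 and whose inner alkene carbon is C7. The new bond is C5-C3, and C5-C7 drops to a single bond. In the product the unpaired electron stands on C7. The drawing shows an attack of an aryl radical on an allyl group that makes a six-membered ring.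

The forecaster reasoned that trading a very reactive aryl-type radical for a carbon-carbon bond and a less reactive alkyl radical would give an early transition state. It argued that the neighbouring ring nitrogen should make C3 more electrophilic and keep the intrinsic barrier low. Attack at the terminal carbon should also help. The short tether and the twist required of the allyl group should oppose this. Freezing the allyl rotors should add an entropy penalty in free energy. The forecaster expected the forming C5-C3 bond to be long at an early transition state. It also thought that the ring constraint should limit that distance.

The computed saddle point has C5-C3 measuring 2.26 Å at the saddle, set against a C5-C3 distance of 1.50 Å at the product end of the path. The blind guess of 2.30 Å for C5-C3 at the saddle ended up 0.04 Å too long. For the alkene bond, the computation shows a C5-C7 distance of 1.32 Å at the reactant end, a C5-C7 distance of 1.35 Å at the saddle point and a C5-C7 distance of 1.49 Å in the path's last minimum.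

Now the energies. Gas-phase free energy (low modes after Grimme, at 298 K and 1 atm) is meant, measured from the minimum on the reactant side. A neural network potential named OrbMol v2 yielded both geometries and energies. The step has a barrier that comes to 8.2 kcal/mol. The blind forecast of 9.0 kcal/mol for the barrier turned out 0.8 kcal/mol too high. The balance of the step is a reaction energy that comes to -32.7 kcal/mol between the path's two minima. One initial conformer underlies the barrier. The potential was fitted to ωB97M-V with def2-TZVPD.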